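Drawn out, the reaction is `O=C1CC[N+:2](=[CH2:5])[N-:7]1.C1CC1[CH:8]=[CH2:4]>>O=C1CC[N:2]2[CH2:5][C@@H:8](C3CC3)[CH2:4][N:7]12`.

As drawn, from left to right, this step is a 1,3-dipolar cycloaddition of an azomethine imine to an alkene.

Start with the groups around the reacting atoms. In the five-membered ring of `[CH2:5]=[N+:2]1CCC(=O)[N-:7]1`, N7 carries the formal negative charge and sits directly on the carbonyl carbon, with N2 as its other neighbour. N2 carries the formal positive charge, holds a ring methylene carbon, and is double-bonded to C5, an unsubstituted methylene carbon outside the ring. The alkene is `[CH2:4]=[CH:8]C1CC1`: C4 is its terminal methylene carbon, and C8 bears one hydrogen and the cyclopropyl group. Two bonds form: C5-C8 joins the outer methylene carbon to the substituted alkene carbon, and N7-C4 joins the negatively charged nitrogen to the terminal alkene carbon. C5-N2 drops to a single bond, and C8-C4 drops to a single bond. The product carries formal charges on neither nitrogen. N2, C5, C8, C4 and N7 make up a new five-membered ring, which shares the nitrogen-nitrogen bond with the carbonyl ring. C8, now bonded to C5, C4, the cyclopropyl group and one hydrogen, is a stereocentre, drawn with one configuration.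

Barriers are told in electronic energy, at B3LYP-D3(BJ)/def2-SVP; nothing was optimised in a solvent model: the gas-phase geometries are kept, and the energy in such a model is computed on them as they are; as its zero a barrier has the separated molecules.

From the gas phase to a conductor-like polarizable continuum model of toluene this step's barrier goes from 7.6 kcal/mol to 9.9 kcal/mol: the change of medium shifts the barrier by +2.3 kcal/mol.

Taking the 222 counted steps of the class together, the median shift of the barrier is +1.6 kcal/mol; eight of ten lie between +0.8 kcal/mol and +2.6 kcal/mol; this step, itself counted, lies within that span.

Turning to a further step of this class, add 1.6 kcal/mol to its barrier in the gas phase to estimate the one in the conductor-like model of toluene, the margin being 1.0 kcal/mol (so far does the span reach from its median); that margin is on the change of medium alone; the margin of this class is larger than half of its median shift (1.0 kcal/mol against 1.6 kcal/mol): in eight of ten counted steps the barrier shifts the same way, by +0.8 kcal/mol at one end and +2.6 kcal/mol at the other.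

On the present step 7.6 kcal/mol plus 1.6 kcal/mol comes out at 9.2 kcal/mol, and the calculation in the conductor-like model of toluene has 9.9 kcal/mol, and that leaves 0.7 kcal/mol, inside the margin; the barrier in the gas phase, left as it is, lies 2.3 kcal/mol from the value computed in the conductor-like model of toluene.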